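The question asks what the step `COC(=O)[c:5]1[n:6][n:7][n:3](-c2cccc(Cl)c2)[n:4]1>>COC(=O)[C:5]#[N+:4][N-:3]c1cccc(Cl)c1.[N:6]#[N:7]` does to its bonds and where it stands in its class when computed in two ways.

The step drawn here, read from left to right, is a loss of dinitrogen from a 2-substituted tetrazole to a nitrile imine.

C5-N6 and N3-N7 are the two bonds that have to break. No pair of atoms on the product side is bonded that was unbonded in the reactant. The reactant is a tetrazole, a five-membered ring of one carbon and four nitrogen atoms. Going round it, C5 is bonded to N6, N6 to N7, N7 to N3, N3 to N4, and N4 back to C5. C5, the one ring carbon, bears a methyl ester group through its carbonyl carbon. N3 bears a meta-chlorophenyl ring. N4, N6 and N7 carry no substituent. Breaking the two bonds divides the tetrazole ring into two fragments: N6 with N7, and C5 with N4 and N3. One product is dinitrogen, made of N6 and N7 alone, with a triple bond between them and no formal charge on either atom. The other product is the open-chain nitrile imine. In it, C5 has two neighbours, the carbonyl carbon of the ester group and N4, and C5-N4 is drawn as a triple bond. N4 carries a formal positive charge. N3 has two neighbours, N4 and the chlorophenyl ring, and carries a formal negative charge. The two formal charges leave this molecule neutral as drawn.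

The comparison is of electronic energies in the gas phase; a reaction energy is the difference between the separate, relaxed molecules of the two sides; one set of geometries, optimised at B3LYP-D3(BJ)/def2-SVP, serves both levels. This step's reaction energy is 15.3 kcal/mol at M06-2X/def2-TZVP and 19.2 kcal/mol at ωB97M-V/def2-TZVP; that is a shift of +3.9 kcal/mol. Over 274 counted steps of this class, the median shift is +3.6 kcal/mol and eight of ten fall between +3.0 kcal/mol and +5.4 kcal/mol; among those counted, this step lies inside that span. For a further step of this class, add 3.6 kcal/mol to the value at M06-2X/def2-TZVP, and the result estimates its reaction energy at ωB97M-V/def2-TZVP, allowing 1.8 kcal/mol, that span's farthest reach from its median; the margin tells how well the one level can stand in for the other in this class, not how accurate either is. For this step the rule yields 15.3 kcal/mol plus 3.6 kcal/mol, that is 18.9 kcal/mol; at ωB97M-V/def2-TZVP the calculation gives 19.2 kcal/mol; 0.3 kcal/mol apart, inside the margin.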